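`C[C:6](O)=[O:7].C=[C:5]=[C:9](C)C`

The single change sits on C6, the carbonyl carbon of the acid. In `C[C:6](O)=[O:7]` C6 bears a methyl group; in `O[CH:6]=[O:7]` it bears a hydrogen. The other reactant, `C=[C:5]=[C:9](C)C`, is the same in both members.

Where does that group stand relative to the reacting atoms? It stands directly on one of them. In the product `C=[C:5]1[C@:6](C)(O)[O:7][C:9]1(C)C` C6 has a new bond to C5, the middle carbon of the cumulated pair of double bonds, and O7 has a new bond to C9, the carbon with the two methyl groups. C9-C5 drops to a single bond, and C6-O7 drops to a single bond as well. The product is a ring of four atoms. The hydrogen member gives `C=[C:5]1[CH:6](O)[O:7][C:9]1(C)C` by the same changes.

How high is the barrier of each member? For the energies, the level is B3LYP-D3/TZVP in the gas phase and the energies are given in electronic energy, unless something else is named; a barrier is counted from the separate reactants, each as the data set optimised it on its own. The energies are the RGD1 data set's own, at B3LYP-D3/TZVP; the set assigned each saddle point to its reaction with a trained classifier and reports no path followed from any of them at a DFT level; bond orders and charges are ours, at B3LYP-D3(BJ)/def2-SVP on the data set's geometries. The calculation finds that from the hydrogen member to the methyl member the barrier in electronic energy at B3LYP-D3/TZVP in the gas phase (above the separate reactants, each as the data set optimised it on its own) goes up by 4.4 kcal/mol, from 43.1 kcal/mol to 47.5 kcal/mol.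

What does the saddle point show for the bond at the changed carbon? The group stands on C6. The bond to ask about is the one that joins C6 and C5. On terms: by bond order is meant the Wiberg bond order in the IAO basis, at B3LYP-D3(BJ)/def2-SVP on the data set's geometries. Set side by side, the share of its change in bond order that C5-C6 has made at the transition state of the hydrogen member, 77%, and the share of its change in bond order that C6-C5 has made at the transition state of the methyl member, 75%, are about the same.

How far has the other new bond come, the one at the oxygen next to C6? Here the share of its change in bond order that C9-O7 has made at the transition state of the hydrogen member, 29%, and the share of its change in bond order that O7-C9 has made at the transition state of the methyl member, 26%, are about the same.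

Which of the two new bonds is further along within each member? In the methyl case, at the transition state of the methyl member, O7-C9 is less advanced than C6-C5. In the hydrogen case, C5-C6 is further along than C9-O7 at the transition state of the hydrogen member.

How evenly do the bonds change? By the computed measure, the synchronicity at the transition state of the hydrogen member, 0.55, and that at the transition state of the methyl member, 0.52, are about the same.

Where does the saddle point stand between the two sides? For the mean of the forming bonds, the mean share of their change in bond order that the two forming bonds have made at the transition state of the hydrogen member, 53%, and that at the transition state of the methyl member, 50%, are about the same, and the transition state is central in both members.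

What does the step give back in energy? In the calculation, the reaction energy in electronic energy at B3LYP-D3/TZVP in the gas phase (between the molecules of the two sides, each as the data set optimised it on its own) for the hydrogen member, -2.8 kcal/mol, and that for the methyl member, -2.2 kcal/mol, are about the same.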